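I start at the reactant end of the path, with the open chain `C[C:7]#[N+:4][C-:9](Cl)[CH:8]=[CH2:3]` in front of me. I read it atom by atom. C7 carries a methyl group and is joined to N4 by a triple bond. N4 carries the formal positive charge. C9 is bonded to N4 and holds the chlorine and the formal negative charge. C8 is bonded to C9 and keeps one hydrogen. A double bond joins C8 to C3, the methylene end of the chain. So the chain runs C7, N4, C9, C8, C3, and its two ends are C7 and C3. I commit to that reading.

Now the other side: `C[C:7]1=[N:4][C:9](Cl)=[CH:8][CH2:3]1`. The product holds a ring of five atoms. I trace it by labels: C7, N4, C9, C8, C3, and back to C7. N4 still stands between C7 and C9. The methyl group stays on C7 and the chlorine stays on C9. C3 keeps its two hydrogens and is now a ring member.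

That settles what has to change. One bond forms: C7-C3 closes the ring. C8-C3 drops to a single bond. C9-C8 rises to a double bond, and C7-N4 drops from a triple to a double bond.

As drawn, from left to right, this step is a 1,5-electrocyclisation of a C-vinyl nitrile ylide.

I have the drawn change, so I turn to the path itself and fix my terms. Barriers are counted from the minimum at the reactant end of the path; unless something else is named they are given in electronic energy, in the gas phase, at B3LYP-D3(BJ)/def2-SVP. The bond orders are of Wiberg's kind, in the IAO basis and the charges are IAO charges.

The pair to watch is C7 and C3. At 25% of the stretch of the path in which the bonds change the electronic energy at B3LYP-D3(BJ)/def2-SVP in the gas phase is 11.4 kcal/mol above the minimum at the reactant end of the path, with C7-C3 at 2.55 Å (bond order 0.24).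

Where does the transition state lie? The transition state lies at 33% of the stretch of the path in which the bonds change.

How high is it? The calculation gives a barrier of 11.9 kcal/mol in electronic energy above the minimum at the reactant end of the path at B3LYP-D3(BJ)/def2-SVP in the gas phase. Beside it stands a barrier of 8.9 kcal/mol in electronic energy above the minimum at the reactant end of the path at ωB97M-V/def2-TZVP//B3LYP-D3(BJ)/def2-SVP in the gas phase.

How far has the bond change come at that saddle point? Judged by how far the bond change has come at the transition state, 25% (under 40% early, over 60% late), the transition state is early; the per cent of the stretch says where it lies on the way, which is another measure. The path runs in one stage.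

I go back to C7 and C3, the pair that closes the ring. At 73% of the stretch of the path in which the bonds change the electronic energy at B3LYP-D3(BJ)/def2-SVP in the gas phase is 6.8 kcal/mol below the minimum at the reactant end of the path, with C7-C3 at 1.97 Å (bond order 0.79). At 73% of that stretch the path is not yet at its end: the energy there lies 36.7 kcal/mol above the minimum at the product end of the path. For this step the calculation finds a reaction energy of -43.5 kcal/mol in electronic energy between the minima at the two ends of the path at B3LYP-D3(BJ)/def2-SVP in the gas phase. This step's reaction energy is better taken from ωB97M-V/def2-TZVP, which on the same geometries gives -53.0 kcal/mol.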